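Let us take our time over this one and begin at the reactant end of the path, with the ring closed and every bond as the left-hand structure draws it. Here is the step on the board: `CO[C:6]1=[CH:3][C@H:5](C[Si](C)(C)C)[C:1]1=O>>CO[C:6](/[CH:3]=[CH:5]\C[Si](C)(C)C)=[C:1]=O`. The step drawn here, read from left to right, is an electrocyclic ring opening of a cyclobutenone to a vinylketene.

The left-hand molecule holds a four-membered ring. Going round it we meet C1, C6, C3 and C5. C1 is the carbonyl carbon, and its oxygen lies outside the ring. C6 carries the methoxy group and is joined to C3 by the ring's double bond. C3 carries a hydrogen. C5 is the stereocentre, with a hydrogen and a methylene that leads to the trimethylsilyl group, and it closes the ring back onto C1.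

On the right-hand side we have an open chain. C1 sits at the ketene end, doubly bonded both to its oxygen and to C6, and C5 is joined to C3 by a double bond, with the silyl-bearing methylene on C5.

Let us write down what must happen. C1-C5 breaks. C1-C6 rises to a double bond. C3-C5 rises to a double bond. C6-C3 drops to a single bond. That makes four bonds to watch, and C1-C5 is the only one of them that breaks, so it is the bond we keep in view.

Two conventions go on the board for what comes next. By bond order is meant the Wiberg bond order in the IAO basis, by charge the IAO charge. Unless something else is named, an energy here is an electronic energy at B3LYP-D3(BJ)/def2-SVP in the gas phase, and a barrier is counted from the minimum at the reactant end of the path.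

In how many stages do these bonds change? Along the path the bonds change in one stage. At what point of the stretch does C1-C5 pass the middle of its change? C1-C5 reaches half of its change at 52% of the stretch of the path in which the bonds change. Where does the transition state lie? The transition state lies at 63% of that stretch, and judged by how far the bond changes have come, the transition state is late. How long is C1-C5 at the saddle point, and what bond order does it keep there? In the calculation, 63% into the stretch of the path in which the bonds change, the electronic energy at B3LYP-D3(BJ)/def2-SVP in the gas phase stands at 34.5 kcal/mol above the minimum at the reactant end of the path; C1-C5 is 2.22 Å long (bond order 0.37).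

How high is the barrier? The calculation gives a 34.5 kcal/mol barrier in electronic energy above the minimum at the reactant end of the path at B3LYP-D3(BJ)/def2-SVP in the gas phase. Beside it we place a 38.4 kcal/mol barrier in electronic energy above the minimum at the reactant end of the path at ωB97M-V/def2-TZVP//B3LYP-D3(BJ)/def2-SVP in the gas phase.

Beyond the saddle point we stay with C1-C5: 97% into the stretch of the path in which the bonds change, the electronic energy at B3LYP-D3(BJ)/def2-SVP in the gas phase stands at 26.0 kcal/mol above the minimum at the reactant end of the path; C1-C5 is 2.55 Å long (bond order 0.12). The point at 97% of that stretch is not the path's end: its energy stands 16.0 kcal/mol above the minimum at the product end of the path. For the step as a whole, the calculation gives a reaction energy in electronic energy between the minima at the two ends of the path at B3LYP-D3(BJ)/def2-SVP in the gas phase that comes to 10.0 kcal/mol.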